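The question is which bonds change in `COC(=O)[C:8]1=[C:4](OC)[CH2:7][S:6](=O)(=O)[CH2:2]1>>COC(=O)[C:8]([C:4](OC)=[CH2:7])=[CH2:2].O=[S:6]=O` and where this step stands among the others of its class. An ester group sits on C8 and a methoxy group on C4, the two carbons of the ring double bond in the reactant `COC(=O)[C:8]1=[C:4](OC)[CH2:7][S:6](=O)(=O)[CH2:2]1`; next to them stand the methylene carbons C2 and C7, both bonded to S6, which carries two oxygens by double bonds. As drawn, from left to right, this step is a cheletropic loss of sulfur dioxide from a 3-sulfolene to a diene. The ring of the reactant has five atoms, one of them sulfur. The product side holds two separate molecules. One is the open-chain diene `[CH2:7]=[C:4](OC)[C:8](=[CH2:2])C(=O)OC`, whose carbon chain runs C2, C8, C4, C7 with a methylene group at each end. The other, `O=[S:6]=O`, is sulfur dioxide, built on S6. Two bonds break: C7-S6 and C2-S6. In the drawing, no pair of atoms that stood apart in the reactant is joined. S6 has no carbon partner on the product side, C2 has C8 as its one neighbour other than hydrogen, and C7 has C4. C7-C4 rises to a double bond, C8-C2 rises to a double bond, and C4-C8 drops to a single bond. The two levels differ in how the energy is computed, not in the structures: the geometries are those of B3LYP-D3(BJ)/def2-SVP; the energies are electronic, in the gas phase; each reaction energy is taken between the separate, relaxed molecules of the two sides. At B3LYP/def2-SVP this step's reaction energy is -0.3 kcal/mol; at B3LYP-D3(BJ)/def2-SVP it is 6.3 kcal/mol; that is a shift of +6.6 kcal/mol; so the reaction energy changes sign with the level. For this class (493 counted steps), the shift has its median at +7.6 kcal/mol; +6.3 kcal/mol to +10.1 kcal/mol holds eight of ten; among those counted, this step lies inside that span. As to a further step of the class, add 7.6 kcal/mol to its reaction energy at B3LYP/def2-SVP to estimate the one at B3LYP-D3(BJ)/def2-SVP, give or take 2.5 kcal/mol, that span's farthest reach from its median; that margin is on the change of level alone. On this step: -0.3 kcal/mol plus 7.6 kcal/mol gives 7.3 kcal/mol, where B3LYP-D3(BJ)/def2-SVP gives 6.3 kcal/mol, a gap of 1.0 kcal/mol, inside the margin. The def2-SVP basis is too small for the bonds of oxidised sulfur. On the same geometries the more reliable ωB97M-V/def2-TZVP gives this step a reaction energy of +16.4 kcal/mol.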